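In `C[NH:4][N:1](N)[CH2:2][C:8]#N>>N[N:1]=[CH2:2].C[NH:4][C:8]#N`, N4-C8 forms, C2-C8 breaks and N1-N4 breaks. In this step a carbon-nitrogen bond forms, a carbon-carbon bond breaks, a nitrogen-nitrogen bond breaks and a carbon-nitrogen single bond becomes a double bond; the steps of its class, steps that start from one molecule, taken from a public data set and computed anew, all share this pattern of bonds between the same elements. The class takes in which changing bonds share an atom and leaves out all else in a structure; in size the members go up to 9 non-hydrogen atoms. The reactant is an open chain with three nitrogen atoms in a row. N1 stands in the middle of them, bonded to N4, to a terminal amino group and to C2, and it carries no hydrogen. N4 bears a methyl group and one hydrogen. C2 is a methylene carbon that links N1 to C8, and C8 is the carbon of a cyano group. C8 has C2 as its only neighbour besides the cyano nitrogen. Along the drawn chain N4 and C8 stand three bonds apart, with N1 and C2 between them. At the saddle point the reacting atoms N4, N1, C2 and C8 form a ring of four atoms. Two molecules leave the step. In one of them, C2-N1 rises to a double bond, with two hydrogens on C2 and the amino group on N1. In the other, the new bond N4-C8 places the cyano group on N4, which now bears the methyl group, one hydrogen and C8. The two barriers told here count from the minimum at the reactant end of the path; in this class one molecule passes through the saddle point; all at B3LYP-D3(BJ)/def2-SVP, geometries and harmonic frequencies too, as an ideal gas at 298.15 K and 1 atm. A free energy of activation holds more than the electronic barrier: the changes in zero-point energy and thermal enthalpy, and the entropy change times minus the temperature. This step's barrier: 58.7 kcal/mol in electronic energy, 56.5 kcal/mol in free energy; the correction is -2.2 kcal/mol. 55 steps counted for the class: a median correction of -2.7 kcal/mol, four in five between -4.3 kcal/mol and -1.0 kcal/mol; this step's correction lies inside that range. On a further step of the class take 2.7 kcal/mol off the electronic barrier and keep a margin of 1.7 kcal/mol: that held in at least four of five counted steps. Tried on this step: 58.7 kcal/mol with 2.7 kcal/mol taken off comes to 56.0 kcal/mol; the calculation gives 56.5 kcal/mol: 0.5 kcal/mol off, inside the margin.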